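Two bonds have to be made in `c1csc([C:4]#[N+:9][O-:7])c1.CO/[CH:3]=[CH:5]/C#N>>CO[C@H:3]1[O:7][N:9]=[C:4](c2cccs2)[C@@H:5]1C#N`: C4-C5 and O7-C3. No bond has to be broken outright. As drawn, from left to right, this step is a 1,3-dipolar cycloaddition of a nitrile oxide to an alkene. C5-C3 drops to a single bond, and C4-N9, drawn triple on the left, is drawn double on the right. C4 carries the thiophene ring, C3 the methoxy group and C5 the cyano group. The product holds a ring of five atoms: C3, O7, N9, C4 and C5.

How high does the saddle point between the two molecules lie? What becomes of that number when the kind of energy changes? Which of the resulting values is the one to call the barrier? Unless the sentence names something else, read every energy as electronic energy at ωB97M-V/def2-TZVP on geometries from B3LYP-D3(BJ)/def2-SVP in the gas phase and every barrier as measured from the separated molecules.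

The bare electronic energy is the starting point of the comparison, and the calculation finds a barrier of 11.0 kcal/mol above the separated molecules, in electronic energy at ωB97M-V/def2-TZVP//B3LYP-D3(BJ)/def2-SVP in the gas phase. Zero-point energy is the next term to include, and the same saddle point then has a barrier of 11.3 kcal/mol above the separated molecules, in electronic energy with zero-point energy at ωB97M-V/def2-TZVP//B3LYP-D3(BJ)/def2-SVP in the gas phase. Enthalpy comes next, with a barrier of 11.0 kcal/mol above the separated molecules, in enthalpy at ωB97M-V/def2-TZVP//B3LYP-D3(BJ)/def2-SVP in the gas phase.

The quantity that enters the rate constant in transition-state theory is the difference between the transition state and the starting molecules in their chosen standard state, with all thermal terms counted in. The harmonic treatment of all modes yields a barrier of 23.7 kcal/mol above the separated molecules, in free energy (harmonic, 1 atm) at ωB97M-V/def2-TZVP//B3LYP-D3(BJ)/def2-SVP in the gas phase. A separate treatment of the low modes yields a barrier of 24.7 kcal/mol above the separated molecules, in free energy (low modes after Grimme, 1 atm) at ωB97M-V/def2-TZVP//B3LYP-D3(BJ)/def2-SVP in the gas phase.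

The standard state is the remaining choice. With the harmonic treatment, the change of standard state leads to a barrier of 21.8 kcal/mol above the separated molecules, in free energy (harmonic, 1 M) at ωB97M-V/def2-TZVP//B3LYP-D3(BJ)/def2-SVP in the gas phase. With the separate treatment of the low modes, the same change leads to a barrier of 22.8 kcal/mol above the separated molecules, in free energy (low modes after Grimme, 1 M) at ωB97M-V/def2-TZVP//B3LYP-D3(BJ)/def2-SVP in the gas phase.

Where does the step lead? The calculation shows a reaction energy of -29.1 kcal/mol between the minima at the two ends of the path, in electronic energy at B3LYP-D3(BJ)/def2-SVP in the gas phase. The step ends with a reaction energy of -40.6 kcal/mol between the minima at the two ends of the path, in electronic energy at ωB97M-V/def2-TZVP//B3LYP-D3(BJ)/def2-SVP in the gas phase.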